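I look at the step as drawn: `CO/[CH:9]=[CH:3]/[CH:5]=[CH:4]/COC/[CH:1]=[CH:8]/F>>CO[C@@H:9]1[CH:3]=[CH:5][C@@H:4]2COC[C@H:1]2[C@@H:8]1F`. A methoxy group sits on C9, at one end of the chain C9, C3, C5, C4. A fluorine sits on C8, and C8 is doubly bonded to C1. C4 and C1 each carry a methylene carbon. Those two methylene carbons are linked through one oxygen, so the tether reads methylene, oxygen, methylene.

The step drawn here, read from left to right, is an intramolecular Diels-Alder reaction.

Now I read off the changes. C9-C8 forms, and C4-C1 forms. C3-C5 rises to a double bond. C9-C3, C5-C4 and C8-C1 each drop to a single bond. The product has a six-membered carbon ring of C9, C3, C5, C4, C1 and C8. It also has a five-membered ring that holds the oxygen.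

I need the saddle point next. It and the minima on both sides were optimised at B3LYP-D3(BJ)/def2-SVP, and its shape is trans. Every other level I take up is a single point on those structures. How high is the barrier at the level of the optimisation? What does each other level give? How far is each one from the first value?

Energies are given in electronic energy at B3LYP-D3(BJ)/def2-SVP in the gas phase and a barrier is counted from the reactant at its lowest located minimum, unless something else is named.

I start at the optimisation level, where the calculation has a barrier that comes to 26.6 kcal/mol in electronic energy above the reactant at its lowest located minimum at B3LYP-D3(BJ)/def2-SVP in the gas phase. For the whole step I note a reaction energy of -27.4 kcal/mol in electronic energy between the reactant and the product, each at its lowest located minimum at B3LYP-D3(BJ)/def2-SVP in the gas phase.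

I go through the other levels by name, and I begin on the same basis set. Here I find a barrier that comes to 32.9 kcal/mol in electronic energy above the reactant at its lowest located minimum at B3LYP/def2-SVP//B3LYP-D3(BJ)/def2-SVP in the gas phase. The step as a whole carries a reaction energy of -22.6 kcal/mol in electronic energy between the reactant and the product, each at its lowest located minimum at B3LYP/def2-SVP//B3LYP-D3(BJ)/def2-SVP in the gas phase. In electronic energy in the gas phase, the change from B3LYP-D3(BJ)/def2-SVP to B3LYP/def2-SVP//B3LYP-D3(BJ)/def2-SVP raises the barrier, counted from the reactant at its lowest located minimum, by 6.3 kcal/mol.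

I turn to a new functional and take it on two basis sets. The first entry is a barrier that comes to 31.0 kcal/mol in electronic energy above the reactant at its lowest located minimum at ωB97X-D/6-311+G(d,p)//B3LYP-D3(BJ)/def2-SVP in the gas phase. Beside it I write a reaction energy of -32.5 kcal/mol in electronic energy between the reactant and the product, each at its lowest located minimum at ωB97X-D/6-311+G(d,p)//B3LYP-D3(BJ)/def2-SVP in the gas phase. In electronic energy in the gas phase, the change from B3LYP-D3(BJ)/def2-SVP to ωB97X-D/6-311+G(d,p)//B3LYP-D3(BJ)/def2-SVP raises the barrier, counted from the reactant at its lowest located minimum, by 4.4 kcal/mol.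

I keep that name and change the basis set. Now I have a barrier that comes to 32.3 kcal/mol in electronic energy above the reactant at its lowest located minimum at ωB97X-D/def2-TZVP//B3LYP-D3(BJ)/def2-SVP in the gas phase. For the step I note a reaction energy of -30.2 kcal/mol in electronic energy between the reactant and the product, each at its lowest located minimum at ωB97X-D/def2-TZVP//B3LYP-D3(BJ)/def2-SVP in the gas phase. In electronic energy in the gas phase, the change from B3LYP-D3(BJ)/def2-SVP to ωB97X-D/def2-TZVP//B3LYP-D3(BJ)/def2-SVP raises the barrier, counted from the reactant at its lowest located minimum, by 5.7 kcal/mol.

I hold that basis set and change the name. The saddle point now stands at a barrier that comes to 30.4 kcal/mol in electronic energy above the reactant at its lowest located minimum at ωB97M-V/def2-TZVP//B3LYP-D3(BJ)/def2-SVP in the gas phase. Beside it goes a reaction energy of -33.0 kcal/mol in electronic energy between the reactant and the product, each at its lowest located minimum at ωB97M-V/def2-TZVP//B3LYP-D3(BJ)/def2-SVP in the gas phase. In electronic energy in the gas phase, the change from B3LYP-D3(BJ)/def2-SVP to ωB97M-V/def2-TZVP//B3LYP-D3(BJ)/def2-SVP raises the barrier, counted from the reactant at its lowest located minimum, by 3.8 kcal/mol.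

One name remains, on the same basis set. The calculation ends with a barrier that comes to 30.7 kcal/mol in electronic energy above the reactant at its lowest located minimum at M06-2X/def2-TZVP//B3LYP-D3(BJ)/def2-SVP in the gas phase. For the step I write a reaction energy of -28.5 kcal/mol in electronic energy between the reactant and the product, each at its lowest located minimum at M06-2X/def2-TZVP//B3LYP-D3(BJ)/def2-SVP in the gas phase. In electronic energy in the gas phase, the change from B3LYP-D3(BJ)/def2-SVP to M06-2X/def2-TZVP//B3LYP-D3(BJ)/def2-SVP raises the barrier, counted from the reactant at its lowest located minimum, by 4.1 kcal/mol.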